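`[H]/[O+]=[C-:7]/[CH:4]=[C:6](C)C`

Two bonds carry the step: C6-H4 forms and C4-H4 breaks. In the starting structure `[H]/[O+]=[C-:7]/[CH:4]=[C:6](C)C` the hydrogen H4 sits on C4, which is joined on one side to C7, the carbon that bears the oxygen, and on the other side to C6, the carbon that bears two methyl groups. In the product `C[CH:6](C)[C:4]#[C:7]O` the same hydrogen sits on C6.

What happens to the carbon chain while H4 moves? As drawn, C6-C4 drops to a single bond, as does the bond between C7 and the oxygen, and C7-C4 becomes the triple bond of the product. The oxygen stays on C7 throughout and keeps its own hydrogen.

What does the saddle point look like? H4 leaves one carbon for its direct neighbour, so the reacting atoms C4, C6 and H4 form a ring of three atoms at the saddle point.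

How high is the climb for such a shift, and where does the product lie against the starting structure? An energy needs a convention, and here barriers are counted from the minimum at the reactant end of the path; unless something else is named they are given in electronic energy, in the gas phase, at B3LYP-D3(BJ)/def2-SVP. For the climb the calculation gives a barrier of 51.4 kcal/mol in electronic energy above the minimum at the reactant end of the path at B3LYP-D3(BJ)/def2-SVP in the gas phase. For the whole step it gives a reaction energy of -10.7 kcal/mol in electronic energy between the minima at the two ends of the path at B3LYP-D3(BJ)/def2-SVP in the gas phase.

What does the same functional give once its dispersion term is left away? The calculation then gives a barrier of 51.1 kcal/mol in electronic energy above the minimum at the reactant end of the path at B3LYP/def2-SVP//B3LYP-D3(BJ)/def2-SVP in the gas phase. Set against the level of the geometries, going from B3LYP-D3(BJ)/def2-SVP to B3LYP/def2-SVP//B3LYP-D3(BJ)/def2-SVP, in electronic energy in the gas phase, moves the barrier, counted from the minimum at the reactant end of the path, by 0.3 kcal/mol, which counts as about the same. The step as a whole comes out with a reaction energy of -11.1 kcal/mol in electronic energy between the minima at the two ends of the path at B3LYP/def2-SVP//B3LYP-D3(BJ)/def2-SVP in the gas phase.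

What does the next functional give, now with the other basis set? The calculation gives a barrier of 54.0 kcal/mol in electronic energy above the minimum at the reactant end of the path at M06-2X/def2-TZVP//B3LYP-D3(BJ)/def2-SVP in the gas phase. By the calculation, going from B3LYP-D3(BJ)/def2-SVP to M06-2X/def2-TZVP//B3LYP-D3(BJ)/def2-SVP, in electronic energy in the gas phase, raises the barrier, counted from the minimum at the reactant end of the path, by 2.5 kcal/mol. Beside it stands a reaction energy of -14.7 kcal/mol in electronic energy between the minima at the two ends of the path at M06-2X/def2-TZVP//B3LYP-D3(BJ)/def2-SVP in the gas phase.

And the remaining functional? Here the calculation gives a barrier of 55.9 kcal/mol in electronic energy above the minimum at the reactant end of the path at ωB97M-V/def2-TZVP//B3LYP-D3(BJ)/def2-SVP in the gas phase, along with a reaction energy of -10.0 kcal/mol in electronic energy between the minima at the two ends of the path at ωB97M-V/def2-TZVP//B3LYP-D3(BJ)/def2-SVP in the gas phase. By the calculation, going from B3LYP-D3(BJ)/def2-SVP to ωB97M-V/def2-TZVP//B3LYP-D3(BJ)/def2-SVP, in electronic energy in the gas phase, raises the barrier, counted from the minimum at the reactant end of the path, by 4.5 kcal/mol.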